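Bonds that have to change in `CCC/[C:8](C)=[S+:3]/[O-:2].CC(C)[C:4]#[CH:9]>>CCC[C@:8]1(C)[S:3][O:2][C:4](C(C)C)=[CH:9]1`: C8-C9 forms, O2-C4 forms, C8-S3 drops to a single bond, C4-C9 drops to a double bond. Nothing breaks outright: every pair of atoms bonded on the left is still bonded on the right.

Start with the partners. In `CCC/[C:8](C)=[S+:3]/[O-:2]` the carbon C8 carries a propyl group and a methyl group and is double-bonded to S3. S3 has the formal plus charge and a single bond to O2, which has the formal minus charge. That gives a chain of three atoms, C8, S3 and O2, whose two ends are C8 and O2. In `[CH:9]#[C:4]C(C)C` the triple bond joins C4, which carries the isopropyl group, to C9, the terminal carbon with the one alkyne hydrogen.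

Which end meets which? The labels answer it: C8 bonds to C9 and O2 bonds to C4. So the isopropyl-bearing carbon ends up on oxygen, and the hydrogen-bearing carbon ends up on the carbon with the propyl and methyl groups.

Now walk round `CCC[C@@:8]1(C)[CH:9]=[C:4](C(C)C)[O:2][S:3]1`: from C8 to S3, S3 to O2, O2 to C4, C4 to C9, C9 back to C8. That is a five-membered ring as drawn, with C4-C9 as its one double bond. C8 now has four single bonds, to the propyl group, the methyl group, S3 and C9, and it is drawn as a stereocentre with one defined configuration. C9 keeps its hydrogen and C4 keeps its isopropyl group. S3 and O2 carry no formal charge in the product, and S3-O2 is drawn as a single bond on both sides.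

All of this is one step, with one saddle point between the complex of the two partners and the ring. At the saddle point the reacting atoms form a ring of five atoms. How high is that saddle point?

Each number in a solvent rests on single points at the gas-phase geometries, in electronic energy at B3LYP-D3(BJ)/def2-SVP, and is set against the gas phase; the barrier is counted from the complex of the two partners; up to 0.5 kcal/mol counts as about the same. For this step the calculation gives a barrier of 20.5 kcal/mol in the gas phase. With the conductor-like model, acetonitrile raises the barrier by 1.6 kcal/mol; toluene raises it by 0.9 kcal/mol. With SMD, acetonitrile raises the barrier by 1.1 kcal/mol; toluene raises it by 0.4 kcal/mol: the second counts as about the same as in the gas phase. The conductor-like model and SMD lie within 0.5 kcal/mol of each other in the barrier, for each solvent. Charges are IAO charges. The labelled atoms are C8, the carbon with the propyl and methyl groups, then S3, O2 and the alkyne carbons C4 and C9; C8-C9 and O2-C4 form at them, C8-S3 drops to a single bond, C4-C9 drops to a double bond, and S3-O2 is drawn single on both sides. Signs aside, the labelled atoms bear 0.29 e less charge at the transition state than at the reactant end of the path. In every 100 steps computed alike whose labelled atoms bear over 0.10 e less charge, signs aside, at the transition state, acetonitrile in the conductor-like model lowers the barrier in 31, raises it in 34 and leaves it about the same in 35: this step belongs to the 34 with the higher barrier; in SMD acetonitrile raises this step's barrier. A basis as small as def2-SVP describes oxidised sulfur poorly. With the geometries unchanged, a better level, ωB97M-V/def2-TZVP, gives this step a gas-phase barrier of 27.9 kcal/mol.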